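`Cl/[CH:7]=[CH:8]/[CH:1]=[CH2:5].FC[CH:4]=[O:2]>>FC[C@@H:4]1[CH2:5][CH:1]=[CH:8][C@H:7](Cl)[O:2]1`

`[CH2:5]=[CH:1][CH:8]=[CH2:7].FC[CH:4]=[O:2]>>FC[C@@H:4]1[CH2:5][CH:1]=[CH:8][CH2:7][O:2]1`

Taken from left to right as drawn, each of the two reactions is a hetero-Diels-Alder reaction of a diene with a heterodienophile.

The single change: the chloro member carries a chlorine atom on C7, and the hydrogen member carries a hydrogen atom in that place. The left-hand side of each reaction holds two separate molecules: an open-chain diene with its double bonds at C5-C1 and C8-C7, and a fluorine-bearing aldehyde with its carbon-oxygen double bond at C4-O2. The right-hand side holds one molecule, a ring of six atoms: O2, C4, C5, C1, C8 and C7. In both members, two new bonds form, C5-C4 and C7-O2. C4-O2 drops to a single bond, and so do C5-C1 and C8-C7. C1-C8 rises to a double bond. The changed group sits directly on C7, an atom whose bonds change. On the left, C7 is the end of the diene; on the right, it is the ring carbon bonded to O2 and C8.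

A difference of 1.0 kcal/mol or less is too close to call; above that, the lower reaction energy is the more negative or less positive one; reactants and products keep the structures optimised at B3LYP-D3(BJ)/def2-SVP, at whichever level their energy is computed; for both members the reaction energy is taken between the separate, relaxed molecules of the two sides, right-hand side less left-hand side; gas phase and electronic energy are common to the four reaction energies.

The chloro member's reaction energy at B3LYP/def2-SVP amounts to -27.3 kcal/mol, the hydrogen member's to -24.7 kcal/mol: a difference of 2.6 kcal/mol, and the chloro member lies lower.

The chloro member has a reaction energy of -34.6 kcal/mol at B3LYP-D3(BJ)/def2-SVP, the hydrogen member one of -30.0 kcal/mol; the two differ by 4.6 kcal/mol, with the chloro member the lower.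

The hydrogen member's reaction energy less the chloro member's equals the energy of an exchange on paper, in which the hydrogen member's reaction runs forwards and the chloro member's backwards.

The chloro member's reaction energy shifts by -7.3 kcal/mol between B3LYP/def2-SVP and B3LYP-D3(BJ)/def2-SVP; the hydrogen member's shifts by -5.3 kcal/mol; that takes the difference from +2.6 kcal/mol to +4.6 kcal/mol: a change of 2.0 kcal/mol.

The count for this class covers 1,499 pairs built from 1,358 reactions: signs aside, the median is 6.8 kcal/mol for a reaction energy's shift and 0.4 kcal/mol for a difference's change, and 1.3 kcal/mol bounds the change in eight pairs out of ten; for the 1,148 pairs that can be ranked at B3LYP/def2-SVP, the ranking at B3LYP-D3(BJ)/def2-SVP is the same in 1,013, reversed in 6 and too close to call in 129; this pair was itself counted for the class.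

Looking ahead to the next pair of this class, no correction is applied: the difference at B3LYP/def2-SVP is taken over at B3LYP-D3(BJ)/def2-SVP, and eight times out of ten that misses by 1.3 kcal/mol or less; of the 1,148 ranked pairs the ranking survives in 1,013; single reaction energies are shifted at least twice as much, 6.8 kcal/mol against 0.4 kcal/mol in the median; agreement between the two settings is counted; the accuracy of either level is a separate matter.

For this pair the rule is off by 2.0 kcal/mol, a miss outside the 1.3 kcal/mol that covers eight pairs in ten; the ranking is the same both times: the chloro member lies lower at B3LYP/def2-SVP and at B3LYP-D3(BJ)/def2-SVP.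

How often such an estimate holds was counted on some computed cases of the class; for further cases it may hold less often.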